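`COc1cccc([C:4]2=[CH:8][C:1](=O)[CH2:7]2)c1`

A phenyl ring with a methoxy group meta to the point of attachment sits on C4, and a carbonyl oxygen sits on C1, in the reaction as drawn: `COc1cccc([C:4]2=[CH:8][C:1](=O)[CH2:7]2)c1>>COc1cccc([C:4]([CH:8]=[C:1]=O)=[CH2:7])c1`. The step drawn here, read from left to right, is an electrocyclic ring opening of a cyclobutenone to a vinylketene. The reactant, `COc1cccc([C:4]2=[CH:8][C:1](=O)[CH2:7]2)c1`, has a four-membered ring of carbons in the sequence C1, C8, C4, C7. In that ring C8 bears one hydrogen and C7 bears two, and the methylene C7 links the carbonyl carbon C1 to the aryl-bearing C4. The one bond that breaks is C1-C7, which joins the carbonyl carbon to the methylene. C1-C8 rises to a double bond, leaving C1 doubly bonded to both C8 and the oxygen as the ketene carbon. C4-C7 rises to a double bond, and C7 becomes a terminal methylene on C4. C8-C4 drops to a single bond. The product, `[CH2:7]=[C:4]([CH:8]=[C:1]=O)c1cccc(OC)c1`, is an open chain in which C4 joins the aryl group, the methylene C7 and the ketene unit through C8. Each barrier stands above the reactant at its lowest located minimum; all barriers rest on electronic energies from B3LYP-D3(BJ)/def2-SVP; no structure was relaxed in a solvent model: each such model acts on the gas-phase geometries as they are. From the gas phase to a conductor-like polarizable continuum model of acetonitrile this step's barrier goes from 25.7 kcal/mol to 27.6 kcal/mol: the change of medium shifts the barrier by +1.9 kcal/mol. Across the 919 steps counted in this class, the median shift of the barrier is +1.4 kcal/mol; eight of ten lie between +0.4 kcal/mol and +2.1 kcal/mol; this step belongs to those counted and lies within that span. For a further step that belongs to this class, add 1.4 kcal/mol to its barrier in the gas phase to estimate the one in the conductor-like model of acetonitrile; the margin on that is 1.0 kcal/mol, the span's greatest distance from the median; the margin is as wide as the shift scatters in the class and says nothing of a model's accuracy; the margin of this class is larger than half of its median shift (1.0 kcal/mol against 1.4 kcal/mol): in eight of ten counted steps the barrier shifts the same way, by +0.4 kcal/mol at one end and +2.1 kcal/mol at the other. Taking this step as the case, 25.7 kcal/mol plus 1.4 kcal/mol is 27.1 kcal/mol; the barrier computed in the conductor-like model of acetonitrile is 27.6 kcal/mol, a distance of 0.5 kcal/mol, inside the margin; had nothing been added, 1.9 kcal/mol would lie between the two.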